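`C[Se@:1](=[O:7])[CH2:2][CH:3]1CCCC1`

You have three bonds to settle here, H3-O7, H3-C3 and C2-Se1, and this is the reaction that asks for them: `C[Se@:1](=[O:7])[CH2:2][CH:3]1CCCC1>>C[Se:1][OH:7].C1CC[C:3](=[CH2:2])C1`. As drawn, from left to right, this step is a selenoxide syn elimination. What stands on the left? A single molecule, `C[Se@:1](=[O:7])[CH2:2][CH:3]1CCCC1`: a methyl group on selenium Se1, which is drawn as a stereocentre with O7 doubly bonded to it, and a methylene carbon C2 that links Se1 to C3 of a five-membered carbon ring. H3 is the hydrogen on that ring carbon C3. What stands on the right? Two molecules. One is `C[Se:1][OH:7]`, where Se1 carries the methyl group and O7 as a hydroxyl group. The other is `[CH2:2]=[C:3]1CCCC1`, the five-membered ring with C2 as a methylene end on C3. Which bond is new? H3-O7 forms. Which are gone? H3-C3 breaks and C2-Se1 breaks. And between the atoms that stay joined? C3-C2 rises to a double bond, and Se1-O7 drops to a single bond. The stereocentre mark at Se1 is gone on the product side. For both reaction energies the reactant side's energy is taken off the product side's: a difference between the separate, relaxed molecules of the two sides; in this class one molecule becomes two; energies, geometries and harmonic frequencies alike come from B3LYP-D3(BJ)/def2-SVP, gas phase. This step has an electronic reaction energy of 0.0 kcal/mol; with zero-point energy it stands at -2.6 kcal/mol: a correction of -2.6 kcal/mol. Zero-point energy is what vibrations hold even at absolute zero; two molecules made from one have fewer vibrations together than the one had. Whatever the class, over 8,144 computed steps in which one molecule becomes two, the largest with 24 non-hydrogen atoms, the corrections centre on a median of -3.8 kcal/mol, with four in five between -5.0 kcal/mol and -2.4 kcal/mol; for a step whose class is not counted, that gives: electronic reaction energy less 3.8 kcal/mol, margin 1.4 kcal/mol. In this one class 106 steps are counted: median correction -2.3 kcal/mol, four fifths of them between -2.7 kcal/mol and -1.9 kcal/mol; this step lies inside that range. To estimate the reaction energy with zero-point energy of a further step of this class, take 2.3 kcal/mol off its electronic reaction energy and allow 0.4 kcal/mol, that range's farthest reach from its median; it is the correction's spread that the margin measures: how accurate the reaction energy is at this level is another matter. This step by the coarser rule: -3.8 kcal/mol, against -2.6 kcal/mol from the calculation, a gap of 1.2 kcal/mol, inside that rule's margin of 1.4 kcal/mol. With the class's median instead, 0.0 kcal/mol less 2.3 kcal/mol makes -2.3 kcal/mol, 0.3 kcal/mol away from the computed -2.6 kcal/mol, inside the class's margin of 0.4 kcal/mol; of the two the class's rule lands nearer.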